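The ring of atoms in which the bonds change is assembled from the two molecules of this reaction: `C/[CH:5]=[CH:4]\[CH:6]=[O:1].CO[C:9](C)=[CH2:7]>>CO[C@:9]1(C)[O:1][CH:6]=[CH:4][C@@H:5](C)[CH2:7]1`. At the saddle point, the reacting atoms O1, C6, C4, C5, C7 and C9 form a ring of six atoms, and the transition state is exo. Endo and exo go by the alkene's methyl group here, and not by its ether group. The step drawn here, read from left to right, is a hetero-Diels-Alder reaction of a heterodiene with an alkene.

The structures show what has to happen. In `C/[CH:5]=[CH:4]\[CH:6]=[O:1]`, C5 carries a methyl group and C6 carries the oxygen O1. In `[CH2:7]=[C:9](C)OC`, C9 carries a methoxy group and a methyl group, and C7 is the methylene end. Two bonds form, C5-C7 and O1-C9. In the product as drawn, C4-C6 rises to a double bond, while C5-C4, C6-O1 and C7-C9 each drop to a single bond.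

The saddle point and the minima on both sides were optimised at B3LYP-D3(BJ)/def2-SVP, and every other level discussed here is a single point on those structures. This discussion covers five levels and this one saddle point, and it gives no verdict among them. Three questions are open. What does each change of level do to the barrier? How high does the barrier stand at each level? What value does the reaction energy take at each level?

Energies are given in electronic energy at B3LYP-D3(BJ)/def2-SVP in the gas phase and a barrier is counted from the separated molecules, unless something else is named. Take the functional as it stands and change the basis set: in electronic energy in the gas phase, the change from B3LYP-D3(BJ)/def2-SVP to B3LYP-D3(BJ)/def2-TZVP//B3LYP-D3(BJ)/def2-SVP raises the barrier, counted from the separated molecules, by 4.2 kcal/mol. Next, keep the basis set and change the functional: in electronic energy in the gas phase, the change from B3LYP-D3(BJ)/def2-SVP to PBE0-D3(BJ)/def2-SVP//B3LYP-D3(BJ)/def2-SVP lowers the barrier, counted from the separated molecules, by 1.8 kcal/mol. The last two levels differ from the geometry's own in functional and in basis set alike. For the first of them, in electronic energy in the gas phase, the change from B3LYP-D3(BJ)/def2-SVP to ωB97M-V/def2-TZVP//B3LYP-D3(BJ)/def2-SVP raises the barrier, counted from the separated molecules, by 6.6 kcal/mol. For the second, in electronic energy in the gas phase, the change from B3LYP-D3(BJ)/def2-SVP to ωB97X-D/6-311+G(d,p)//B3LYP-D3(BJ)/def2-SVP raises the barrier, counted from the separated molecules, by 4.5 kcal/mol.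

Now the barriers themselves. Keeping the structures of the saddle point and of the minima on both sides as B3LYP-D3(BJ)/def2-SVP gave them, the barrier in electronic energy above the separated molecules in the gas phase is 13.6 kcal/mol at B3LYP-D3(BJ)/def2-SVP, 17.8 kcal/mol at B3LYP-D3(BJ)/def2-TZVP, 11.8 kcal/mol at PBE0-D3(BJ)/def2-SVP, 20.2 kcal/mol at ωB97M-V/def2-TZVP and 18.1 kcal/mol at ωB97X-D/6-311+G(d,p).

What of the two sides of the step, apart from the saddle point? The calculation has a reaction energy of -32.3 kcal/mol in electronic energy between the separate, relaxed molecules of the two sides at B3LYP-D3(BJ)/def2-SVP in the gas phase. Beside it stands a reaction energy of -25.4 kcal/mol in electronic energy between the separate, relaxed molecules of the two sides at B3LYP-D3(BJ)/def2-TZVP//B3LYP-D3(BJ)/def2-SVP in the gas phase, and next comes a reaction energy of -40.8 kcal/mol in electronic energy between the separate, relaxed molecules of the two sides at PBE0-D3(BJ)/def2-SVP//B3LYP-D3(BJ)/def2-SVP in the gas phase. The remaining two single points yield a reaction energy of -34.5 kcal/mol in electronic energy between the separate, relaxed molecules of the two sides at ωB97M-V/def2-TZVP//B3LYP-D3(BJ)/def2-SVP in the gas phase and a reaction energy of -32.9 kcal/mol in electronic energy between the separate, relaxed molecules of the two sides at ωB97X-D/6-311+G(d,p)//B3LYP-D3(BJ)/def2-SVP in the gas phase.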